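`COC[C:2]#[C:6][CH2:7][O:5][S@:8](C)=O>>COC[C:2](=[C:6]=[CH2:7])[S@@:8](C)(=O)=[O:5]`

`C[S@@:8](=O)[O:5][CH2:7][C:6]#[C:2]c1cccc(Cl)c1>>C[S@@:8](=O)(=[O:5])[C:2](c1cccc(Cl)c1)=[C:6]=[CH2:7]`

Each of the two reactions drawn here, read from left to right, is a [2,3] rearrangement of a propargyl sulfinate to an allenyl sulfone.

The single change between the two structures is the group on C2: a methoxymethyl group in the methoxymethyl member, a 3-chlorophenyl ring in the 3-chlorophenyl member. Everything else in the starting molecules is the same. Each has a triple bond between C2 and C6, and C6 carries the methylene carbon C7. C7 is joined to the oxygen O5, and O5 to the sulfur S8, which also bears a methyl group and a second oxygen. In both members, the new bond C2-S8 forms and C7-O5 breaks. C2-C6 drops to a double bond, C6-C7 rises to a double bond, and O5-S8 rises to a double bond. The reacting atoms C2, C6, C7, O5 and S8 form a ring of five atoms at the transition state. The varied group sits directly on C2, an atom that gains a bond. It stays there throughout. Each product is an allenyl sulfone: C2, C6 and C7 make up the allene, with C7 as its methylene end, and C2 carries the varied group and the sulfur. S8 now bears the methyl group and two oxygens, one of them O5.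

At 1.0 kcal/mol or less a gap counts as too close to call; a barrier means, for both members, the height above the reactant at its lowest located minimum; electronic energy and the level B3LYP-D3(BJ)/def2-SVP hold for every barrier here; each structure is the one optimised in the gas phase, and the solvent model is laid on it by a single point.

The methoxymethyl member's barrier stands at 31.2 kcal/mol and the 3-chlorophenyl member's at 33.4 kcal/mol in the gas phase; the methoxymethyl member's is the lower by 2.2 kcal/mol.

In a conductor-like polarizable continuum model of toluene one finds a barrier of 30.4 kcal/mol for the methoxymethyl member and of 32.0 kcal/mol for the 3-chlorophenyl member: the two lie 1.6 kcal/mol apart, and the methoxymethyl member has the lower barrier.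

From the gas phase to the conductor-like model of toluene the methoxymethyl member's barrier moves by -0.8 kcal/mol and the 3-chlorophenyl member's by -1.4 kcal/mol; taken as the 3-chlorophenyl member's barrier less the methoxymethyl member's, the gap is +2.2 kcal/mol in the gas phase and +1.6 kcal/mol in the conductor-like model of toluene, a move of 0.6 kcal/mol.

Among 39 counted pairs that 33 reactions of the class form, the same change of medium moves a barrier by 1.3 kcal/mol in the median and a pair's gap by 0.3 kcal/mol, sizes without sign; eight of ten gaps move by 0.5 kcal/mol or less; counted over the 13 pairs whose gap is called in the gas phase: the same order in the conductor-like model of toluene in 11, the other order in none, too close to call in 2; this pair is among those counted.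

Should a further pair of this class come up, take the gap in the gas phase as the estimate of the gap in the conductor-like model of toluene, usually to within 0.5 kcal/mol; a single barrier is another matter: its median move, 1.3 kcal/mol, is at least twice the gap's, 0.3 kcal/mol; these numbers are on the change of medium alone, not on how true the continuum model is.

This pair's gap moves by 0.6 kcal/mol, beyond the 0.5 kcal/mol that eight of ten keep; the order of the two holds, with the methoxymethyl member the lower in the gas phase as in the conductor-like model of toluene.

How often such an estimate holds was counted on some computed cases of the class; for further cases it may hold less often.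

Oxidised sulfur needs a larger basis than def2-SVP. B3LYP-D3(BJ)/def2-SVP puts the gas-phase barriers too high: on the same geometries ωB97M-V/def2-TZVP gives 24.9 kcal/mol for the methoxymethyl member and 27.9 kcal/mol for the 3-chlorophenyl member.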